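Take the structures as drawn and look at what sits around the reacting atoms: `c1cc[c:9]([O:7]/[CH:1]=[N:8]/C2CCCC2)cc1>>c1cc[c:9]([N:8](C2CCCC2)[CH:1]=[O:7])cc1`. The step drawn here, read from left to right, is a Chapman rearrangement. You have one neutral molecule on the left and one on the right, and every atom of the reactant is still there in the product, so this is an isomerisation. What does the reactant carry? Start at C1. This carbon bears one hydrogen, a single bond to O7 and a double bond to N8. O7 has another neighbour, C9, and C9 is the carbon of an unsubstituted phenyl ring that holds the oxygen. N8 has another neighbour as well: a carbon of a cyclopentyl group, a saturated ring of five carbons. So you can read a chain O7, C1, N8, with the phenyl ring at one end and the cyclopentyl group at the other. Which bonds change? C9-O7 breaks, and the phenyl ring parts from O7. C9-N8 forms, and the same ring carbon now holds nitrogen. O7-C1 rises to a double bond. C1-N8 drops to a single bond. And what stays put? The hydrogen remains on C1, the cyclopentyl group remains on N8, and neither ring opens. What do you have on the right, then? A formamide: O7 is now the carbonyl oxygen on C1, and N8 bears three carbon substituents, namely the formyl carbon C1, the phenyl ring through C9, and the cyclopentyl group. On geometries from B3LYP-D3(BJ)/def2-SVP throughout: electronic energies in the gas phase, with barriers from the reactant at its lowest located minimum. This step's barrier reads 43.7 kcal/mol at B3LYP-D3(BJ)/def2-SVP and 43.5 kcal/mol at ωB97M-V/def2-TZVP, a move by -0.2 kcal/mol. For that change the class's median is +0.3 kcal/mol over 117 steps computed alike; eight of ten lie between -0.8 kcal/mol and +1.3 kcal/mol; this step lies inside that span. Between B3LYP-D3(BJ)/def2-SVP and ωB97M-V/def2-TZVP the class's median move is small, +0.3 kcal/mol: on a next step of this class computed alike it is the allowance that counts: 1.1 kcal/mol around the barrier at B3LYP-D3(BJ)/def2-SVP with the median added, as in eight of ten or more of these steps. For this step too the sum came within the allowance: 44.0 kcal/mol, 0.5 kcal/mol from its barrier at ωB97M-V/def2-TZVP; taken as it is, the barrier at B3LYP-D3(BJ)/def2-SVP misses that at ωB97M-V/def2-TZVP by 0.2 kcal/mol; this step is one of the 117 steps counted.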